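What can be read off the drawings, with no number yet? The acetyl member is drawn as `C/[N+:6]([CH2-:2])=[CH:7]/[C:8](C)=[O:3].C[C:4](CO)=[CH2:5]>>C[N:6]1[CH2:2][C@:4](C)(CO)[CH2:5][C@@H:7]1[C:8](C)=[O:3]`. Its dipole bears an acetyl group on C7, with the carbonyl carbon C8 and its oxygen O3 attached there, and a methyl group on the middle atom N6. The hydrogen member is drawn as `C[N+:6](=[CH2:7])[CH2-:2].C[C:4](CO)=[CH2:5]>>C[N:6]1[CH2:7][CH2:5][C@:4](C)(CO)[CH2:2]1`. Its dipole has the same methyl group on N6, and C7 carries hydrogen where the other has acetyl. The alkene is the same molecule in both, with a methyl and a hydroxymethyl group on C4 and a bare methylene end at C5. Two bonds form in each, C7-C5 and C2-C4, and C5-C4 and N6-C7 drop to single bonds. The varied group sits directly on an atom that gains a bond.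

What should that do? The forecaster reasoned that with such an alkene the filled orbital of the dipole would push into the empty orbital of the alkene. It expected the acetyl group to draw the charge of the dipole into the carbonyl, which would lower the filled orbital and shrink the coefficient at C7. That should weaken the main bonding interaction at the transition state. The forecaster concluded that the hydrogen member would have the lower barrier, and it also judged how wide the gap would be.

An energy needs its convention stated: what follows is electronic energy at ωB97M-V/def2-TZVP on geometries from B3LYP-D3(BJ)/def2-SVP in the gas phase, with each barrier counted from the separated molecules, wherever nothing else is named. The blind forecast that the hydrogen member would have the lower barrier holds: the barrier in electronic energy above the separated molecules at ωB97M-V/def2-TZVP//B3LYP-D3(BJ)/def2-SVP in the gas phase for the acetyl member, 3.5 kcal/mol, is higher than that for the hydrogen member, 0.2 kcal/mol. On the width of the gap, the blind forecast of 5.0 kcal/mol for the gap by which the hydrogen member would lie below the other, both barriers taken in electronic energy above the separated molecules at ωB97M-V/def2-TZVP//B3LYP-D3(BJ)/def2-SVP in the gas phase, came out 1.7 kcal/mol too large, which counts as a hit. Put as one difference, the barrier in electronic energy above the separated molecules at ωB97M-V/def2-TZVP//B3LYP-D3(BJ)/def2-SVP in the gas phase of the acetyl member lies 3.3 kcal/mol above that of the hydrogen member.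

What has to be known now is where the atoms stand at each transition state. The bond to ask about next is C7-C5, on the atom that bears the varied group. How long is it? C7-C5 at the transition state of the hydrogen member, 2.52 Å, and that bond at the transition state of the acetyl member, 2.50 Å, are about the same. The other new bond is C2-C4, at the end of the dipole that carries no varied group. C2-C4 at the transition state of the hydrogen member, 2.49 Å, is longer than that bond at the transition state of the acetyl member, 2.17 Å.

Are lengths enough? The other measure is bond order, and by bond order is meant the Wiberg bond order in the IAO basis, at B3LYP-D3(BJ)/def2-SVP. Which forming bond has come further in each member? At the transition state of the hydrogen member, C7-C5 and C2-C4 are about equally far along, and at the transition state of the acetyl member, C7-C5 is less advanced than C2-C4. How evenly do the two change? The synchronicity at the transition state of the hydrogen member, 0.99, is larger than that at the transition state of the acetyl member, 0.76. Where on the path do the saddle points stand? The transition state is early in both members. And where does each step end? The reaction energy in electronic energy between the separate, relaxed molecules of the two sides at ωB97M-V/def2-TZVP//B3LYP-D3(BJ)/def2-SVP in the gas phase for the hydrogen member, -76.6 kcal/mol, is lower than that for the acetyl member, -60.2 kcal/mol.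

One quantity remains: how much of the change in bond order has been made, on average, at each transition state? The mean share of their change in bond order that the two forming bonds have made at the transition state of the hydrogen member, 22%, is smaller than that at the transition state of the acetyl member, 33%. Does that mean share go along with the barrier in this pair?

In this pair the lower barrier in electronic energy above the separated molecules at ωB97M-V/def2-TZVP//B3LYP-D3(BJ)/def2-SVP in the gas phase goes with the smaller mean share of their change in bond order that the two forming bonds have made at the transition state.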